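Next to the metal sit an aryl group, a phosphine and a hydroxyl oxygen, and you asked which group changes place in this step: `[Pd+:5](<-[P:3](c1ccccc1)(C)C)(<-[OH:2][B-:6](O)(O)[c:4]1cccs1)[c:1]1cccc(c1CNc1nnc(N)[nH]1)Oc1ccc(cc1)C(C)(C)C>>[Pd:5]([c:1]1cccc(c1CNc1nnc([nH]1)N)Oc1ccc(cc1)C(C)(C)C)(<-[P:3](c1ccccc1)(C)C)([c:4]1cccs1)<-[OH:2][B:6](O)O`. Both geometries and energies rest on OrbMol v2 (a neural network potential). Pd5 holds the aryl ring through C1, and the arrows mark P3 and O2 as donors to the metal. On that ring, the carbon beside C1 carries a methylene linked through nitrogen to an aminotriazole, and the next carbon carries an oxygen leading to a para-tert-butylphenyl group. P3 belongs to dimethylphenylphosphine. O2 also sits on B6, which carries other hydroxyl groups and a thiophene ring, attached through C4, the carbon beside sulfur. Boron bears a negative charge at the start and none at the end. The thiophene ring is your answer: it is the group that moves. The step is an aryl transfer from boron to palladium (a transmetalation). Where does C4 sit when the step begins? C4 already touches Pd5 at the start, though the drawing shows no bond between the two. How far does the transfer travel across the three points? Pd5-C4 goes from 2.38 Å through 2.17 Å at the saddle point to 2.06 Å, and C4-B6 moves from 1.66 Å before the step to 1.99 Å in the transition state. The bond Pd5-C4 is completed, and C4-B6 is lost. The potential mimics ωB97M-V in def2-TZVPD. How do the groups on the metal arrange themselves during the transfer? At the transition state the four atoms on Pd5 pair off, C4 across from P3 and O2 across from C1. The angle C1-Pd5-C4 reads 94° in the transition structure, against 111° before the step and 86° after the step. What do the bonds around O2 and P3 do? B6-O2 goes from 1.53 Å before the step to 1.48 Å at the transition state and to 1.40 Å after the step, and Pd5-O2 runs from 2.14 Å before the step to 2.15 Å at the saddle point. Pd5-P3 stands at 2.28 Å in the transition state, against 2.23 Å before the step and 2.33 Å after the step. What does the step cost? Barriers count from the first minimum, in gas-phase electronic energy, if nothing else is said. The thiophene ring crosses a barrier of 9.1 kcal/mol in electronic energy. The barrier belongs to one initial conformer. Thermal terms give 8.8 kcal/mol as the free energy of activation at 298 K (low modes treated after Grimme). The end complex faces a return barrier of 13.1 kcal/mol in electronic energy. The step ends 4.0 kcal/mol below its start in electronic energy, and in free energy at 298 K, the end minus the start is -4.7 kcal/mol. This is one step of the cycle, from a complex treated as already formed.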